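A: In `c1coc([C:6]#[N+:2][N-:8][CH:7]=[CH2:3])n1>>c1coc([C:6]2=[N:2][N:8]=[CH:7][CH2:3]2)n1` the bond to be made is C6-C3, and the drawing breaks none.
B: Walk me through the atoms of the reactant.
A: The open chain runs C6, N2, N8, C7, C3, and the new bond joins its two ends. N2 stands between C6 and N8, and N8 between N2 and C7. C6 carries the oxazole ring, C7 one hydrogen, and C3 is a terminal methylene end. N2 bears the formal plus charge and N8 the formal minus charge.
B: Then list the other drawn changes.
A: C6-N2 goes from triple to double, N8-C7 rises to a double bond, and C7-C3 drops to a single bond. N8-N2 is drawn single on both sides.
B: And the drawn product?
A: It has two five-membered rings where the reactant has one, and it carries no formal charges. The oxazole ring stays attached to C6 on both sides of the arrow. C3 stands in the new ring as a methylene group between C6 and C7.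
B: Give the step its name.
A: The step drawn here, read from left to right, is a 1,5-electrocyclisation of an N-vinyl nitrile imine.
B: Then take it along the path from the reactant end, and state your terms.
A: By bond order is meant the Wiberg bond order in the IAO basis, by charge the IAO charge. Barriers are counted from the minimum at the reactant end of the path; unless something else is named they are given in electronic energy, in the gas phase, at B3LYP-D3(BJ)/def2-SVP. The bond to watch is C6-C3: at 25% of the stretch of the path in which the bonds change the electronic energy at B3LYP-D3(BJ)/def2-SVP in the gas phase is 17.2 kcal/mol above the minimum at the reactant end of the path, with C6-C3 at 2.43 Å (bond order 0.29).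
B: Where does the transition state lie?
A: The transition state lies at 30% of the stretch of the path in which the bonds change.
B: How high does the energy stand there?
A: The calculation gives a barrier in electronic energy above the minimum at the reactant end of the path at B3LYP-D3(BJ)/def2-SVP in the gas phase that comes to 17.4 kcal/mol. Beside it stands a barrier in electronic energy above the minimum at the reactant end of the path at ωB97M-V/def2-TZVP//B3LYP-D3(BJ)/def2-SVP in the gas phase that comes to 13.2 kcal/mol.
B: How far has the bond change come at that point?
A: Judged by how far the bond change has come at the transition state, 26% (under 40% early, over 60% late), the transition state is early; the per cent of the stretch says where it lies on the way, which is another measure. The path has a single stage.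
B: Where is C6-C3 half changed?
A: C6-C3 is half changed at 49% of the stretch of the path in which the bonds change.
B: Now C6-C3 in the closing part of the stretch.
A: On C6-C3, at 98% of the stretch of the path in which the bonds change the electronic energy at B3LYP-D3(BJ)/def2-SVP in the gas phase is 23.5 kcal/mol below the minimum at the reactant end of the path, with C6-C3 at 1.64 Å (bond order 0.96). The point at 98% of that stretch is not the path's end: its energy stands 17.7 kcal/mol above the minimum at the product end of the path. The step as a whole has a reaction energy in electronic energy between the minima at the two ends of the path at B3LYP-D3(BJ)/def2-SVP in the gas phase that comes to -41.2 kcal/mol. This step's reaction energy is better taken from ωB97M-V/def2-TZVP, which on the same geometries gives -53.6 kcal/mol.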